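Which number is meant by the barrier of the step `C[C:5](C)=[N+:3](c1cccc(F)c1)[BH3-:7]>>C[CH:5](C)[N:3](c1cccc(F)c1)[BH2:7]`, when one saddle point can be quoted as several numbers? C5 carries two methyl groups and is double-bonded to N3. N3 bears a positive formal charge and a phenyl ring with fluorine at its meta position. B7 bears a negative formal charge and three hydrogens, and H7 is one of them. In the product, the former H7 stands on C5, B7 keeps two hydrogens, and the formal charges on N3 and B7 are gone. Thus H7-C5 forms, B7-H7 breaks, and C5-N3 drops to a single bond. Both B7 and C5 are bonded to N3, so H7 travels between two neighbours of the same atom.

The step drawn here, read from left to right, is a hydride shift from boron to carbon in the Lewis adduct of a borane and an imine. The step starts from the Lewis adduct of the borane and the imine, and the B-N bond stays; this calculation treats that adduct alone, in the gas phase.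

How high does the saddle point stand above the reactant? What becomes of that number as one kind of energy gives way to the next? From which minimum does the count start? Where does the step lead?

Unless something else is named, an energy here is an electronic energy at ωB97M-V/def2-TZVP on geometries from B3LYP-D3(BJ)/def2-SVP in the gas phase, and a barrier is counted from the reactant at its lowest located minimum. The answer begins with a barrier in electronic energy above the reactant at its lowest located minimum at ωB97M-V/def2-TZVP//B3LYP-D3(BJ)/def2-SVP in the gas phase that comes to 25.3 kcal/mol. The next kind of energy brings a barrier in electronic energy with zero-point energy above the reactant at its lowest located minimum at ωB97M-V/def2-TZVP//B3LYP-D3(BJ)/def2-SVP in the gas phase that comes to 24.6 kcal/mol. The step to thermal quantities then yields a barrier in enthalpy above the reactant at its lowest located minimum at ωB97M-V/def2-TZVP//B3LYP-D3(BJ)/def2-SVP in the gas phase that comes to 24.1 kcal/mol.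

The next quantity is the one that enters the rate of a step in transition-state theory: the difference between the saddle point and the reactant in the thermodynamic potential at constant temperature and pressure. For this saddle point the calculation has a barrier in free energy (harmonic, 1 atm) above the reactant at its lowest located minimum at ωB97M-V/def2-TZVP//B3LYP-D3(BJ)/def2-SVP in the gas phase that comes to 26.2 kcal/mol. The treatment of the low modes comes next, and with it the value is a barrier in free energy (low modes after Grimme, 1 atm) above the reactant at its lowest located minimum at ωB97M-V/def2-TZVP//B3LYP-D3(BJ)/def2-SVP in the gas phase that comes to 25.6 kcal/mol. A change of standard state is the remaining choice for the harmonic treatment, which then carries a barrier in free energy (harmonic, 1 M) above the reactant at its lowest located minimum at ωB97M-V/def2-TZVP//B3LYP-D3(BJ)/def2-SVP in the gas phase that comes to 26.2 kcal/mol. The same choice for the low-mode treatment leads to a barrier in free energy (low modes after Grimme, 1 M) above the reactant at its lowest located minimum at ωB97M-V/def2-TZVP//B3LYP-D3(BJ)/def2-SVP in the gas phase that comes to 25.6 kcal/mol.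

All the values so far start from the reactant at its lowest located minimum. The path has a reactant end of its own, and this is a second starting point. That zero carries a barrier in electronic energy above the minimum at the reactant end of the path at ωB97M-V/def2-TZVP//B3LYP-D3(BJ)/def2-SVP in the gas phase that comes to 25.3 kcal/mol.

What remains is where the step leads. The step has a reaction energy in electronic energy between the minima at the two ends of the path at B3LYP-D3(BJ)/def2-SVP in the gas phase that comes to -24.2 kcal/mol. The path shows a reaction energy in electronic energy between the minima at the two ends of the path at ωB97M-V/def2-TZVP//B3LYP-D3(BJ)/def2-SVP in the gas phase that comes to -24.5 kcal/mol.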